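Two bonds have to be made in `CC[C:7]#[N+:3][N-:9]C.C[Si](C)(C)[C:4]#[CH:2]>>CC[c:7]1[n:3][n:9](C)[c:4]([Si](C)(C)C)[cH:2]1`: C7-C2 forms and N9-C4 forms. No bond is marked as breaking, and C7-N3 and C2-C4, both drawn triple on the left, end up as bonds of the new ring. The product `CCc1cc([Si](C)(C)C)n(C)n1` is a five-membered ring that carries an ethyl group, a methyl group on nitrogen and a trimethylsilyl group. The step drawn here, read from left to right, is a 1,3-dipolar cycloaddition of a nitrile imine to an alkyne.

How high is the climb to the saddle point, and what does the figure depend on: the kind of energy, or the point where the count starts?

An answer needs a convention: what follows is electronic energy at ωB97M-V/def2-TZVP on geometries from B3LYP-D3(BJ)/def2-SVP in the gas phase, with each barrier counted from the separated molecules, wherever nothing else is named. For this step the calculation finds a 5.6 kcal/mol barrier at ωB97M-V/def2-TZVP//B3LYP-D3(BJ)/def2-SVP in the gas phase, in electronic energy, above the separated molecules.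

What happens to that figure when the bare electronic energy gives way to other kinds of energy? Zero-point energy is the vibrational energy that a molecule retains even in its lowest vibrational state. With this term included, the step has a 6.4 kcal/mol barrier at ωB97M-V/def2-TZVP//B3LYP-D3(BJ)/def2-SVP in the gas phase, in electronic energy with zero-point energy, above the separated molecules. Enthalpy gives a 6.0 kcal/mol barrier at ωB97M-V/def2-TZVP//B3LYP-D3(BJ)/def2-SVP in the gas phase, in enthalpy, above the separated molecules.

What does free energy make of the same saddle point? The harmonic treatment gives an 18.4 kcal/mol barrier at ωB97M-V/def2-TZVP//B3LYP-D3(BJ)/def2-SVP in the gas phase, in free energy (harmonic, 1 atm), above the separated molecules. Treating the low modes after Grimme gives a 19.3 kcal/mol barrier at ωB97M-V/def2-TZVP//B3LYP-D3(BJ)/def2-SVP in the gas phase, in free energy (low modes after Grimme, 1 atm), above the separated molecules.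

And the standard state? In the other standard state, the harmonic treatment gives a 16.5 kcal/mol barrier at ωB97M-V/def2-TZVP//B3LYP-D3(BJ)/def2-SVP in the gas phase, in free energy (harmonic, 1 M), above the separated molecules. The treatment after Grimme comes to a 17.4 kcal/mol barrier at ωB97M-V/def2-TZVP//B3LYP-D3(BJ)/def2-SVP in the gas phase, in free energy (low modes after Grimme, 1 M), above the separated molecules.

From where is the barrier counted? The two partners can stand apart, or they can sit in the complex that they form. Counted from the complex of the two partners the barrier in electronic energy at B3LYP-D3(BJ)/def2-SVP in the gas phase is 7.9 kcal/mol higher than counted from the separated molecules. One caution: in a basis of this size each partner borrows the other's basis functions once the two are close, which lowers the complex and the transition state by a few kcal/mol against the separated molecules (basis-set superposition). The step then has a 10.9 kcal/mol barrier at ωB97M-V/def2-TZVP//B3LYP-D3(BJ)/def2-SVP in the gas phase, in electronic energy, above the complex of the two partners. The matching free-energy figure is a 12.0 kcal/mol barrier at ωB97M-V/def2-TZVP//B3LYP-D3(BJ)/def2-SVP in the gas phase, in free energy (low modes after Grimme, 1 M), above the complex of the two partners.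

Where does the step lead?

The step shows a -98.5 kcal/mol reaction energy at B3LYP-D3(BJ)/def2-SVP in the gas phase, in electronic energy, between the minima at the two ends of the path.

The path has a -101.4 kcal/mol reaction energy at ωB97M-V/def2-TZVP//B3LYP-D3(BJ)/def2-SVP in the gas phase, in electronic energy, between the minima at the two ends of the path.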